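`C/[N:5]=[CH:1]/[N:9]=[C:6](/N)O`

Four atoms in a row take part in this step, and what sits on them can be read off the drawing: a methyl group on the nitrogen N5, one hydrogen on C1, an amino group and a hydroxyl group on C6, and nothing beyond its two carbon neighbours on the nitrogen N9. The reaction as drawn is `C/[N:5]=[CH:1]/[N:9]=[C:6](/N)O>>C[N:5]1[C:6](N)(O)[N:9]=[CH:1]1`. A class means here the same pattern of bonds that form, break or change their order, between the same elements; its members are steps of two public data sets, computed anew. The reactant is a neutral open chain, with no ring and no formal charge. Its backbone runs from the methyl carbon through N5, C1 and N9 to C6, and it holds two carbon-nitrogen double bonds, C1-N5 and C6-N9, joined by the single bond C1-N9. The two ends of this unit, N5 and C6, are unbonded in the reactant, with C1 and N9 between them along the chain. The carbon C6 bears three heteroatoms: N9, the amino nitrogen and the hydroxyl oxygen. The carbon C1 bears two nitrogens, N5 and N9, and its hydrogen. In the step, C6-N5 forms between the two ends of the unit. C6-N9 drops to a single bond, C1-N5 drops to a single bond, and C1-N9 rises to a double bond. No hydrogen changes its place, and the methyl, amino and hydroxyl groups stay on the atoms that bear them in the reactant. At the saddle point the reacting atoms form a ring of four atoms. New in the product is a four-membered ring containing both carbons and both nitrogens; C6 now bears four single-bonded neighbours, and N5 bears its methyl group and two ring carbons. Electronic energies in the gas phase, barriers from the minimum at the reactant end of the path; both levels on geometries from B3LYP-D3(BJ)/def2-SVP. Between B3LYP/def2-SVP and B3LYP-D3(BJ)/def2-SVP this step's barrier moves by -0.5 kcal/mol: from 33.0 kcal/mol to 32.5 kcal/mol. Of its class 33 steps are computed alike: for them that move has a median of -0.2 kcal/mol, and eight of ten lie between -0.5 kcal/mol and +0.1 kcal/mol: this step lies at the lower edge of that span. The class's median move, -0.2 kcal/mol, is small: what counts on a next step of this class computed alike is the allowance: the barrier at B3LYP/def2-SVP with the median added came within 0.3 kcal/mol of the barrier at B3LYP-D3(BJ)/def2-SVP in eight of ten or more of these steps. For this step too the sum came within the allowance: 32.8 kcal/mol, 0.3 kcal/mol from its barrier at B3LYP-D3(BJ)/def2-SVP; without the median added the miss is 0.5 kcal/mol; this step is itself among the 33 steps counted.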